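The case begins with the groups that the drawing places on the reacting atoms. The reaction as drawn is `c1ccc([C:8]#[N+:4][N-:6][C:7](c2ccncc2)=[O:2])cc1>>c1ccc(-[c:8]2[o:2][c:7](-c3ccncc3)[n:6][n:4]2)cc1`. On the left, C8 carries a phenyl ring and is joined by a triple bond to N4, which bears a formal positive charge. N4 is bonded to N6, which bears a formal negative charge, and N6 is bonded by a single bond to C7. C7 carries a pyridine ring and is joined by a double bond to O2. Read from the phenyl end, the open chain runs C8, N4, N6, C7, O2, with C8 at one terminus and O2 at the other.

As drawn, from left to right, this step is a ring closure of an N-acyl nitrile imine to a 1,3,4-oxadiazole.

The product on the right holds a five-membered ring. That ring contains O2, C7, N6, N4 and C8, with the phenyl ring still on C8 and the pyridine ring still on C7, and the formal charges of the left-hand structure are gone. The bonds C8-N4, N6-C7 and C7-O2 lie inside that ring as well. One new bond is drawn, C8-O2, and it closes the ring; the drawing marks no bond as broken. The two structures alone leave open where on the path the transition state stands, how high it stands and how the new bond develops along the way.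

Answers of that kind require numbers, and the level is B3LYP-D3(BJ)/def2-SVP in the gas phase and the energies are given in electronic energy, unless something else is named; a barrier is counted from the minimum at the reactant end of the path. The bond orders are of Wiberg's kind, in the IAO basis. The atoms to look at are C8 and O2, the two ends of the new bond. At 2% of the stretch of the path in which the bonds change the electronic energy at B3LYP-D3(BJ)/def2-SVP in the gas phase is 5.5 kcal/mol above the minimum at the reactant end of the path, with C8-O2 at 2.56 Å (bond order 0.10).

Where does the transition state lie? The transition state lies at 29% of the stretch of the path in which the bonds change. Judged by how far the bond changes have come, the transition state is early. How high does it stand? The calculation finds a barrier of 6.7 kcal/mol in electronic energy above the minimum at the reactant end of the path at B3LYP-D3(BJ)/def2-SVP in the gas phase. Beside that value stands a barrier of 5.3 kcal/mol in electronic energy above the minimum at the reactant end of the path at ωB97M-V/def2-TZVP//B3LYP-D3(BJ)/def2-SVP in the gas phase. The path has a single stage.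

Where on the path does C8-O2 reach the middle of its change? C8-O2 reaches half of its change at 63% of the stretch of the path in which the bonds change. Attention stays on C8 and O2. At 97% of the stretch of the path in which the bonds change the electronic energy at B3LYP-D3(BJ)/def2-SVP in the gas phase is 20.3 kcal/mol below the minimum at the reactant end of the path, with C8-O2 at 1.46 Å (bond order 1.00). At 97% of that stretch the path is not yet at its end: the energy there lies 11.3 kcal/mol above the minimum at the product end of the path. The step has a reaction energy of -31.6 kcal/mol in electronic energy between the minima at the two ends of the path at B3LYP-D3(BJ)/def2-SVP in the gas phase. On the same geometries the more reliable ωB97M-V/def2-TZVP gives this step a reaction energy of -40.1 kcal/mol.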